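Four groups sit on the carbon-carbon double bond of the reactant in `C/[C:6](C#N)=[C:7](\[OH:3])[C:2](=O)O>>[H]/[O+:3]=[C-:7]/[C:6](C)(C#N)[C:2](=O)O`: C6 carries a methyl group and a cyano group, and C7 carries a hydroxyl group, through O3, and a carboxylic acid group, through C2. Sorted by what happens to the bonds, this step stands with steps that start from one molecule, from a public data set, recomputed alike, in which likewise a carbon-carbon bond forms, a carbon-carbon bond breaks, a carbon-oxygen single bond becomes a double bond and a carbon-carbon double bond becomes a single bond. The class takes in which changing bonds share an atom and leaves out all else in a structure; in size the members go up to 10 non-hydrogen atoms. The reactant is an uncharged, open-chain enol, with its hydroxyl group on one carbon of the double bond and its cyano group on the other. C2 is the carboxyl carbon, bonded to two oxygens and, in the reactant, to C7. The step is a rearrangement within one molecule, in which the carboxylic acid group passes from one carbon of the double bond to the other. C2-C7 breaks and C2-C6 forms. In the same step C7-C6 drops to a single bond and C7-O3 rises to a double bond. At the saddle point C2, C6 and C7 form a three-membered ring, and O3 lies outside it. New in the product is a saturated C6 that bears the methyl, cyano and carboxylic acid groups as well as C7. C7 has two neighbours, C6 and O3, and a formal negative charge, while O3 bears its hydrogen and a formal positive charge. Geometries from B3LYP-D3(BJ)/def2-SVP; on them electronic energies in the gas phase, barriers from the minimum at the reactant end of the path. 77.1 kcal/mol at B3LYP-D3(BJ)/def2-SVP, 73.8 kcal/mol at ωB97M-V/def2-TZVP: this step's barrier moves by -3.3 kcal/mol between the two. The class's own record, 73 steps computed alike: a median move of -2.7 kcal/mol, eight of ten from -4.4 kcal/mol to -0.3 kcal/mol: this step lies inside that span. For a next step computed alike expect the barrier at ωB97M-V/def2-TZVP within 2.4 kcal/mol of its barrier at B3LYP-D3(BJ)/def2-SVP plus the class's median: eight of ten or more of the counted steps lay inside. With nothing added this step's barriers at B3LYP-D3(BJ)/def2-SVP and at ωB97M-V/def2-TZVP lie 3.3 kcal/mol apart; with the median added the sum reads 74.4 kcal/mol and misses by 0.6 kcal/mol: within the allowance. The 73 steps counted include this step.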